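`FC(F)(F)c1ccc([C:8](=[O:3])[N-:5][N+:9]#[C:2]c2ccccc2)cc1`

C2 carries a plain phenyl ring. C8 is a carbonyl carbon, with O3 as its oxygen, and it carries a second phenyl ring with a trifluoromethyl group at the ring position opposite the link to C8. N5 sits next to C8, and N9 sits next to C2. The reaction as drawn is `FC(F)(F)c1ccc([C:8](=[O:3])[N-:5][N+:9]#[C:2]c2ccccc2)cc1>>FC(F)(F)c1ccc(-[c:8]2[o:3][c:2](-c3ccccc3)[n:9][n:5]2)cc1`. The reactant is a neutral open chain of five atoms, running O3, C8, N5, N9, C2. It has a double bond from C8 to O3, a single bond from C8 to N5 and a triple bond from N9 to C2, with a negative charge on N5 and a positive charge on N9. The two ends of this chain meet in a single step: the carbonyl oxygen O3 attacks C2 and C2-O3 forms, the one new bond, while no bond breaks. In the same step C8-O3 drops to a single bond, N5-C8 rises to a double bond and C2-N9 drops to a double bond. The product is a neutral molecule with a new ring of five atoms: two carbons, two nitrogens and one oxygen. O3 now stands between C2 and C8, and N5 and N9 have lost their charges.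

For this reaction's class there is a card (the numbers of one class's reactions, counted together), made from 36 reactions that we computed ourselves; as drawn, each is a ring closure of an N-acyl nitrile imine to a 1,3,4-oxadiazole; they all start from a nitrile imine with a carbon-bound group on the nitrile carbon and an acyl, methoxycarbonyl, dimethylcarbamoyl or (methylthio)carbonyl group on the end nitrogen. Electronic energies throughout, at ωB97M-V/def2-TZVP//B3LYP-D3(BJ)/def2-SVP in the gas phase; barriers are measured from the minimum at the reactant end of the path. With 5.1 kcal/mol as their median, eight of ten of the card's barriers fall between 4.8 kcal/mol and 5.7 kcal/mol. On its own members, one left out at a time, the card's estimate errs by 0.4 kcal/mol on the mean and stays within two kcal/mol for 100% of them. Without this reaction in the count the card's median, its estimate, is 5.1 kcal/mol. The barrier that the calculation finds for this reaction is 5.4 kcal/mol. This reaction's barrier falls inside the span of eight of ten of the card's barriers. Estimate and calculation lie 0.3 kcal/mol apart, the estimate too low; on the mean the card errs by 0.4 kcal/mol, so this miss is the smaller. At the saddle point, for C2-O3 the card's middle eight tenths run from 2.28 Å to 2.31 Å, the card's estimate is 2.30 Å, the calculated length 2.30 Å.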